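Which bonds change in `C=C[CH:5]=[CH2:8].C#[C:6][CH:1](C)[OH:7]>>C[CH:1]=[O:7].C#[C:6][CH:5](C=C)[CH3:8]`, and what correction and what margin belong to its barrier?

The bonds change in a ring of six reacting atoms at the saddle point, running H7, O7, C1, C6, C5, C8. The steps of one class all share one pattern of changing bonds between the same elements; in this step a carbon-carbon bond forms, a carbon-hydrogen bond forms, a carbon-carbon bond breaks, a hydrogen-oxygen bond breaks, a carbon-oxygen single bond becomes a double bond and a carbon-carbon double bond becomes a single bond; the members are steps that start from two molecules, taken from a public data set and computed anew. Membership goes by the changing bonds and by which of them share an atom, not by what else the molecules bear; the largest member has 10 non-hydrogen atoms.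

One molecule is butadiene, `C=C[CH:5]=[CH2:8]`. Its reacting double bond is C5-C8: C8 is a terminal methylene carbon, and C5 bears one hydrogen and the vinyl group that completes the diene. The other molecule is a secondary alcohol, `C#[C:6][CH:1](C)[OH:7]`. Its C1 bears a methyl group, one hydrogen, the hydroxyl oxygen O7 and the alkyne carbon C6; O7 bears H7, and C6 is triple-bonded to a terminal alkyne carbon.

The O7-H7 bond breaks, and the H7-C8 bond forms at the methylene end. The C1-C6 bond breaks, and the C6-C5 bond forms at the inner carbon of the diene. C1-O7 rises to a double bond, and C5-C8 drops to a single bond. One product is acetaldehyde, `C[CH:1]=[O:7]`, with its new carbonyl group at C1. The other is an enyne, `C#[C:6][CH:5]([CH3:8])C=C`, in which C5 now bears the alkyne through C6, and C8 is now a methyl carbon.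

In this class two molecules meet at the saddle point; its barriers here are measured from the separated molecules, at B3LYP-D3(BJ)/def2-SVP, on that level's own geometries and harmonic frequencies, each gas ideal at 1 atm, 298.15 K. Zero-point energy, thermal enthalpy and entropy all change on the way up; the first two changes, and minus the temperature times the third, make the electronic barrier a free energy of activation. In free energy the barrier of this step reads 59.9 kcal/mol, in electronic energy 50.4 kcal/mol: they differ by the correction, +9.5 kcal/mol. +12.7 kcal/mol is the entropy term by itself: where two molecules moved and turned freely, one unit does so at the saddle point, and the rest has become vibration. +9.3 kcal/mol is the median correction over 67 of the class's steps, and +7.6 kcal/mol to +10.8 kcal/mol holds four in five of them; the step told here lies inside that range. On a further step of the class add 9.3 kcal/mol to the electronic barrier and keep a margin of 1.7 kcal/mol: that held in at least four of five counted steps. Checked on this step itself: 59.7 kcal/mol from the rule, 59.9 kcal/mol from the calculation, a distance of 0.2 kcal/mol, inside the margin. With the geometries unchanged, a better level, ωB97M-V/def2-TZVP, gives this step an electronic barrier of 62.6 kcal/mol.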